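`Fc1ccccc1/[CH:9]=[CH:3]\[CH2:8][O:2][CH:4]=[CH2:7]`

The only substituent on the six reacting atoms is an aryl group, bound to C9: a phenyl ring bearing fluorine on the carbon next to its point of attachment. The other carbons among the six carry hydrogen alone. C9 is joined by a double bond to C3, and the alkene is drawn with the aryl group and C8 on the same side of that bond. C8 is a methylene carbon, bonded to C3 and to the ether oxygen O2. On its other side, O2 bears a vinyl group, with C4 attached to the oxygen and C7 as the methylene end. The reactant is `[CH2:7]=[CH:4][O:2][CH2:8]/[CH:3]=[CH:9]\c1ccccc1F`. Read along the chain, the reacting atoms run C9, C3, C8, O2, C4, C7, so the two ends of the chain are C9 and C7, each a carbon of a double bond.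

In this step C7-C9 forms, joining the two ends, and in the same step O2-C8 breaks. At the transition state the six reacting atoms form a ring, and its shape is a boat. C4-O2 rises to a double bond, and C8-C3 rises to a double bond. C7-C4 drops to a single bond, and C3-C9 drops to a single bond.

The product is `[CH2:8]=[CH:3][C@@H:9]([CH2:7][CH:4]=[O:2])c1ccccc1F`. O2 ends up as the carbonyl oxygen of an aldehyde, with C4 as the aldehyde carbon. C7 is now a methylene carbon between C4 and C9. C3 and C8 make up a new vinyl group on C9, with C8 as its methylene end. The aryl group stays on C9, with its fluorine on the same ring carbon. C9 now carries four different groups, the aryl group, hydrogen, C7 and C3, and the product is drawn with one configuration at this stereocentre.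

As drawn, this reaction is a Claisen-type [3,3]-sigmatropic rearrangement of an allyl vinyl or allyl aryl ether, sulfide or amine; a card of that class is counted over 49 such reactions that we have computed ourselves, each with a path that joins its two ends; all of them are computed here along the path that passes through a boat-shaped saddle point, start from a 6-substituted allyl vinyl ether, and vary in the (Z) group on the end carbon of the allyl part. The level is ωB97M-V/def2-TZVP//B3LYP-D3(BJ)/def2-SVP in the gas phase, the energies are electronic, and a barrier counts from the minimum at the reactant end of the path. The card's barriers have a median of 39.8 kcal/mol; eight of ten lie between 37.4 kcal/mol and 41.1 kcal/mol. How far such an estimate carries, the members show: left out in turn and given the median of the others, they are missed by 1.4 kcal/mol on the mean; for 82% of them the estimate lies within two kcal/mol. The card's estimate for this reaction, made without it, comes to 39.7 kcal/mol. Its calculated barrier is 39.8 kcal/mol. That lies inside the span of the card's middle eight tenths. At 0.1 kcal/mol too low, the estimate's miss is smaller than the card's mean error of 1.4 kcal/mol. At the saddle point, for C7-C9 eight of ten of the card's reactions have 2.44 Å to 2.52 Å, the card estimates 2.49 Å, and the calculation gives 2.50 Å; for O2-C8 eight of ten of the card's reactions have 1.97 Å to 2.10 Å, the card estimates 2.03 Å, and the calculation gives 2.03 Å. By how far its bonds have changed, this is a central transition state.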